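`c1ccc([C:7]#[N+:9][N-:2][C:4](C2CCC2)=[CH2:1])cc1>>c1ccc([C:7]2=[N:9][N:2]=[C:4](C3CCC3)[CH2:1]2)cc1` is the cyclobutyl member, `FC(F)[C:4](=[CH2:1])[N-:2][N+:9]#[C:7]c1ccccc1>>FC(F)[C:4]1=[N:2][N:9]=[C:7](c2ccccc2)[CH2:1]1` the difluoromethyl member. One class holds both reactions shown: taken from left to right as drawn, either one is a 1,5-electrocyclisation of an N-vinyl nitrile imine.

Same in both: five atoms in one sequence, C7, N9, N2, C4, C1, with a phenyl group on C7 and C1 as a methylene end. Left-hand side, each member: an open chain. C7 has a triple bond to N9, N9 carries a formal plus charge, N2 a formal minus charge, and C4 has a double bond to C1. Right-hand side, each member: those five atoms form a five-membered ring, and the formal charges are gone. The new bond is C7-C1, which closes the ring. It is the one bond that forms, and as drawn no bond breaks. Three other bonds differ in the drawing. C7-N9 is triple on the left and double on the right. N2-C4 is single on the left and double on the right. C4-C1 is double on the left and single on the right.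

The one change from member to member is the group on C4. The cyclobutyl member has a four-membered carbon ring there, tied to C4 through one ring carbon. The difluoromethyl member has one carbon bearing two fluorines and one hydrogen. On both sides the group sits directly on C4, an atom whose bonds change: N2-C4 and C4-C1 both end there. C1, one end of the new bond, is bonded to C4 on both sides.

Neither kind of energy has structures of its own: structures and harmonic frequencies are those of B3LYP-D3(BJ)/def2-SVP; lower means more negative or less positive, and a lower member is named only where the two differ by more than 1.0 kcal/mol; only the kind of energy changes; level and medium stay B3LYP-D3(BJ)/def2-SVP and the gas phase; right-hand side less left-hand side, taken between the reactant and the product, each at its lowest located minimum: that is either member's reaction energy; each free energy is that of ideal gases at 1 atm and 298.15 K. The cyclobutyl member's reaction energy in electronic energy amounts to -39.7 kcal/mol, the difluoromethyl member's to -38.7 kcal/mol; the two differ by 1.0 kcal/mol: too close to call. In free energy the reaction energy of the cyclobutyl member is -36.4 kcal/mol and that of the difluoromethyl member -35.1 kcal/mol: a difference of 1.3 kcal/mol, and the cyclobutyl member lies lower. The difluoromethyl member's reaction energy less the cyclobutyl member's equals the energy of an exchange on paper, in which the difluoromethyl member's reaction runs forwards and the cyclobutyl member's backwards. Between electronic energy and free energy the shifts in reaction energy are +3.3 kcal/mol for the cyclobutyl member, +3.6 kcal/mol for the difluoromethyl member; the difference reads +1.0 kcal/mol in electronic energy and +1.3 kcal/mol in free energy and so changes by 0.3 kcal/mol. Within the class (86 counted pairs from 59 reactions), a pair's difference changes by a median of 0.3 kcal/mol, against 3.6 kcal/mol for a reaction energy alone, both as sizes; in eight pairs out of ten the change is 0.7 kcal/mol or less; a lower member can be named in electronic energy in 54 pairs: in free energy the same member is lower in 49, the other in none, and the call is too close in 5; the pairs counted for the class include this pair. If a further pair from the class is to be judged, the difference in electronic energy serves as the estimate in free energy, to within 0.7 kcal/mol eight times out of ten; the lower member stays the lower in 49 of 54 pairs that can be ranked; for a single reaction energy the median shift is 3.6 kcal/mol: at least twice a difference's 0.3 kcal/mol; agreement between the two settings is counted; the accuracy of the harmonic treatment is a separate matter. This pair's own difference changes by 0.3 kcal/mol between the two settings, within the rule's 0.7 kcal/mol; no ranking can be given in electronic energy; in free energy the cyclobutyl member is the lower.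

How often such an estimate holds was counted on some computed cases of the class; for further cases it may hold less often.

B3LYP-D3(BJ)/def2-SVP puts the electronic reaction energies too high: on the same geometries ωB97M-V/def2-TZVP gives -51.2 kcal/mol for the cyclobutyl member and -50.5 kcal/mol for the difluoromethyl member.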